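Which bonds have to be made and broken on the way through `C[c:1]1[n:8][n:7][cH:3][n:2][n:5]1.COB(OC)[CH:9]=[CH2:11]>>COB(OC)[C@H:9]1[C@@:1]2(C)[N:8]=[N:7][C@H:3]([N:2]=[N:5]2)[CH2:11]1`?

C1-C9 and C3-C11 are the two new bonds. No bond has to be broken outright. The step drawn here, read from left to right, is a Diels-Alder reaction of an azine with an alkene. On the left stand two molecules. The azine is a six-membered ring of four nitrogens and two carbons, in the order C1, N8, N7, C3, N2, N5; C1 carries a methyl group and C3 carries a hydrogen. The alkene has two carbons, C9 and C11: C9 carries a hydrogen and a boron atom with two methoxy groups, and C11 is a methylene end. On the right stands one bicyclic molecule. C1 and C3 are its bridgeheads, linked by three bridges of two atoms each: N8-N7, N5-N2 and C9-C11. C9-C11 drops to a single bond. Each of C1-N8, C1-N5, N2-C3 and N7-C3 drops to a single bond. N8-N7 rises to a double bond, and N5-N2 rises to a double bond. The boron group stands on C9, bonded to C1, the carbon with the methyl group. The methylene C11 is bonded to C3, the carbon with the hydrogen.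

The energies are electronic, in the gas phase; only the level of the energy changes: the geometries are those of B3LYP-D3(BJ)/def2-SVP; reaction energies are differences between the separate, relaxed molecules of the two sides. From B3LYP-D3(BJ)/def2-SVP to B3LYP-D3(BJ)/def2-TZVP this step's reaction energy goes from -22.3 kcal/mol to -16.5 kcal/mol; the shift is +5.8 kcal/mol. Among the 586 steps counted for this class, the shift has a median of +6.0 kcal/mol, eight of ten from +5.1 kcal/mol to +7.5 kcal/mol; this step is among those counted and lies inside that span. On a further step of the class, its reaction energy at B3LYP-D3(BJ)/def2-SVP plus 6.0 kcal/mol stands for the one at B3LYP-D3(BJ)/def2-TZVP, allowing 1.5 kcal/mol, that span's farthest reach from its median; the margin is on the shift between the two levels alone, not on how accurate either level is. Worked on this step, -22.3 kcal/mol plus 6.0 kcal/mol makes -16.3 kcal/mol, where B3LYP-D3(BJ)/def2-TZVP gives -16.5 kcal/mol, a gap of 0.2 kcal/mol, inside the margin. This step's reaction energy is better taken from ωB97M-V/def2-TZVP, which on the same geometries gives -25.0 kcal/mol.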